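Start with what is drawn. In `CCC/[C:2](C)=[S+:1]/[O-:4]` the carbon C2 carries a methyl group and a propyl chain and is double-bonded to S1, which has the positive formal charge, and S1 in turn holds O4, which has the negative one. In `c1ccc([C:5]#[CH:8])nc1` the triple bond joins C5, which carries the pyridine ring, to C8, the terminal carbon with its one hydrogen. New bonds go out from C2 and O4 to the alkyne, and a five-membered ring closes that holds C2, S1, O4, C5 and C8. The two ends of the triple bond are different, so the ring can be closed in two ways.

On the substituted carbon at carbon path, C2-C5 forms and O4-C8 forms: `CCC/[C:2](C)=[S+:1]/[O-:4].c1ccc([C:5]#[CH:8])nc1>>CCC[C@:2]1(C)[S:1][O:4][CH:8]=[C:5]1c1ccccn1`. The carbon with the two alkyl groups ends up bonded to the carbon with the pyridine ring, and oxygen ends up bonded to the carbon with the hydrogen. On the substituted carbon at oxygen path, C2-C8 forms and O4-C5 forms: `CCC/[C:2](C)=[S+:1]/[O-:4].c1ccc([C:5]#[CH:8])nc1>>CCC[C@@:2]1(C)[S:1][O:4][C:5](c2ccccn2)=[CH:8]1`. Here oxygen is bonded to the carbon with the pyridine ring, and the carbon with the two alkyl groups is bonded to the carbon with the hydrogen. On each path C2-S1 drops to a single bond. Each product ring keeps a double bond between C5 and C8, and S1 and O4 stay bonded to each other.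

Three questions are open. How far has each new bond come when the system reaches the top of its path? How high is that top on each path? And what sets the two transition states apart?

Both computed transition states hold the reacting atoms in a ring of five atoms. For following the new bonds, the bond orders are of Wiberg's kind, in the IAO basis, at B3LYP-D3(BJ)/def2-SVP. Take the substituted carbon at carbon path, where C5 meets C2 and O4 meets C8. C2-C5 stands at 24% of its change in bond order at the transition state of the substituted carbon at carbon path, and O4-C8 stands at 38% of its change in bond order. For the pair, the two forming bonds have made 31% of their change in bond order on average.

Now the substituted carbon at oxygen path, where C8 meets C2 and O4 meets C5. C2-C8 stands at 40% of its change in bond order at the transition state of the substituted carbon at oxygen path, and O4-C5 stands at 19% of its change in bond order. Which of these two bonds has come further? At the transition state of the substituted carbon at oxygen path, C2-C8 is further along than O4-C5. For the pair, the two forming bonds have made 29% of their change in bond order on average at the transition state of the substituted carbon at oxygen path.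

Next, the height of each path. The level is ωB97M-V/def2-TZVP//B3LYP-D3(BJ)/def2-SVP in the gas phase and the energies are given in electronic energy, unless something else is named; a barrier is counted from the separated molecules. Both paths leave from the same pair of molecules, `CCC/C(C)=[S+]/[O-]` and `C#Cc1ccccn1`. In the calculation, going from the substituted carbon at carbon path to the substituted carbon at oxygen path raises the barrier in electronic energy above the separated molecules at ωB97M-V/def2-TZVP//B3LYP-D3(BJ)/def2-SVP in the gas phase by 3.0 kcal/mol, from 20.8 kcal/mol to 23.8 kcal/mol. On these barriers, the substituted carbon at carbon path is favoured over the substituted carbon at oxygen path, of the paths computed.

What sets the two transition states apart? Start with their place along the path: the transition state is early in both paths. How much of the bond making has been done at that point? The mean share of their change in bond order that the two forming bonds have made at the transition state of the substituted carbon at carbon path, 31%, and that at the transition state of the substituted carbon at oxygen path, 29%, are about the same. And how evenly is the work shared between the two new bonds on each path? The synchronicity at the transition state of the substituted carbon at carbon path, 0.77, is larger than that at the transition state of the substituted carbon at oxygen path, 0.63.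

What of the products themselves? Each ring carries the same groups, placed differently, and C2 has four different groups on it in both. The reaction energy in electronic energy between the separate, relaxed molecules of the two sides at ωB97M-V/def2-TZVP//B3LYP-D3(BJ)/def2-SVP in the gas phase on the substituted carbon at oxygen path, -52.2 kcal/mol, is lower than that on the substituted carbon at carbon path, -50.8 kcal/mol.

One more pair of barriers comes from the method used to optimise the structures. The barrier in electronic energy above the separated molecules at B3LYP-D3(BJ)/def2-SVP in the gas phase on the substituted carbon at oxygen path, 13.1 kcal/mol, is higher than that on the substituted carbon at carbon path, 9.0 kcal/mol.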